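`CN(C)[c:1]1nc[cH:6][n:5][n:4]1.FC(F)(F)C[C:8]#[CH:9]`

Let us begin at the board with what the drawing gives us. The ring on the left has six atoms, three of them nitrogen. C1 carries the dimethylamino group and has N4 as one ring neighbour and an unlabelled ring nitrogen as the other. C6 carries a hydrogen and has N5 beside it, and N4 and N5 are bonded to each other. On the alkyne, C8 carries a methylene group that bears the trifluoromethyl group, and C9 is the terminal carbon with its hydrogen. Written out, the step is `CN(C)[c:1]1nc[cH:6][n:5][n:4]1.FC(F)(F)C[C:8]#[CH:9]>>CN(C)[c:1]1nc[cH:6][cH:9][c:8]1CC(F)(F)F.[N:5]#[N:4]`.

The step drawn here, read from left to right, is a Diels-Alder reaction of a triazine or pyridazine with an alkyne in which dinitrogen leaves in the same kinetic step. From the saddle point the path followed at this level leads down to the aromatic ring and dinitrogen and passes the bicyclic adduct's geometry without stopping at a minimum.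

Reading the two sides of the arrow, we see that C1-C8 and C6-C9 form, while C1-N4 and N5-C6 break, and N4 and N5 leave as dinitrogen. The ring on the right has six atoms again, one of them nitrogen. C1 and C8 are neighbours there, and each carries one of the two substituents.

Now we fix our terms for what comes next. Unless something else is named, an energy here is an electronic energy at B3LYP-D3(BJ)/def2-SVP in the gas phase and a barrier is counted from the complex of the two partners. The bond orders are of Wiberg's kind, in the IAO basis.

The bonds to keep in view are C6-C9 and C1-C8, with C1-N4 and N5-C6 beside them. 2% into the stretch of the path in which the bonds change, the electronic energy at B3LYP-D3(BJ)/def2-SVP in the gas phase stands at 21.4 kcal/mol above the complex of the two partners; C1-C8 is 2.64 Å long (bond order 0.07), C6-C9 is 2.28 Å long (0.14), C1-N4 is 1.37 Å long (1.27), N5-C6 is 1.35 Å long (1.39).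

Where on the path does the transition state lie? The transition state comes at 18% of the stretch of the path in which the bonds change. The climb to that saddle point comes out as a barrier of 29.9 kcal/mol above the complex of the two partners, in electronic energy at B3LYP-D3(BJ)/def2-SVP in the gas phase. Beside it we set a barrier of 31.8 kcal/mol above the complex of the two partners, in electronic energy at ωB97M-V/def2-TZVP//B3LYP-D3(BJ)/def2-SVP in the gas phase.

How far have the four bonds moved at the transition state? At the transition state the four forming and breaking bonds stand, on average, at 20% of their change in bond order; under 40% counts as early and over 60% as late, so it is early; the per cent of the stretch measures something else, the place on the way. Which of the two new bonds has come further there? C6-C9 is further along than C1-C8 at the transition state. And how do C1-N4 and N5-C6 stand against C6-C9 at that point? At the transition state, C1-N4 is less advanced than C6-C9, and at the transition state, N5-C6 is less advanced than C6-C9.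

Do the bonds change together or one after the other? Along the path C1-C8 changes before C1-N4, and along the path N5-C6 lags behind C6-C9. Taking C6-C9 and C1-C8, C6-C9 reaches half of its change at 25% of the stretch of the path in which the bonds change, and C1-C8 reaches half of its change at 40% of that stretch. As for N5-C6 and C1-N4, N5-C6 reaches half of its change at 68% of that stretch, and C1-N4 reaches half of its change at 70% of that stretch. The path runs in two stages through a single transition state, with no minimum between them.

We turn once more to C1-N4 and N5-C6, the two bonds that break. 100% into the stretch of the path in which the bonds change, the electronic energy at B3LYP-D3(BJ)/def2-SVP in the gas phase stands at 45.9 kcal/mol below the complex of the two partners; C1-C8 is 1.43 Å long (bond order 1.24), C6-C9 is 1.41 Å long (1.36), C1-N4 is 2.23 Å long (0.11), N5-C6 is 2.27 Å long (0.11). The path goes on beyond the point at 100% of that stretch: the energy there is still 37.2 kcal/mol above the minimum at the product end of the path. The calculation gives a -83.1 kcal/mol reaction energy between the minima at the two ends of the path, in electronic energy at B3LYP-D3(BJ)/def2-SVP in the gas phase.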